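`C1CO[B:5]([CH3:4])O1.Fc1ccc([C:8](=[O:9])[OH:1])cc1`

The bonds of this step change in a ring of six atoms: B5, C4, H1, O1, C8 and O9. As drawn, the reaction is `C1CO[B:5]([CH3:4])O1.Fc1ccc([C:8](=[O:9])[OH:1])cc1>>[CH4:4].Fc1ccc([C:8]([O:9][B:5]2OCCO2)=[O:1])cc1`. As drawn, from left to right, this step is a protonolysis of a carbon-boron bond by a carboxylic acid through a six-membered ring.

Take the structures atom by atom. Boron B5 stands in a five-membered ring with two oxygens and carries the methyl carbon C4. The acid carries H1 on O1, and C8 is joined to O1 and to the carbonyl oxygen O9. A fluorine stands para on the benzene ring. Around the ring of six, B5-O9 forms and C4-H1 forms, while B5-C4 breaks and H1-O1 breaks. O1-C8 rises to a double bond, and C8-O9 drops to a single bond. Carbon C4 leaves with H1 as methane, and the boron stays bound to O9.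

How high is the saddle point that carries these changes? Is that one number, or does it move with the kind of energy and the level of theory? A starting convention comes in here. The setting, unless another is named: electronic energy, ωB97M-V/def2-TZVP//B3LYP-D3(BJ)/def2-SVP, the gas phase, with a barrier measured from the separated molecules. On that footing the calculation finds a barrier of 25.4 kcal/mol above the separated molecules, in electronic energy at ωB97M-V/def2-TZVP//B3LYP-D3(BJ)/def2-SVP in the gas phase.

The zero-point energy is the next thing to bring in. That step leads to a barrier of 23.7 kcal/mol above the separated molecules, in electronic energy with zero-point energy at ωB97M-V/def2-TZVP//B3LYP-D3(BJ)/def2-SVP in the gas phase. The barrier, counted from the separated molecules, falls by 1.7 kcal/mol when electronic energy with zero-point energy takes the place of electronic energy at B3LYP-D3(BJ)/def2-SVP in the gas phase.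

The enthalpy of activation is the heat taken up at constant pressure in going from the separated molecules to the saddle point. For this step the figure is a barrier of 23.0 kcal/mol above the separated molecules, in enthalpy at ωB97M-V/def2-TZVP//B3LYP-D3(BJ)/def2-SVP in the gas phase. The barrier, counted from the separated molecules, falls by 2.4 kcal/mol when enthalpy takes the place of electronic energy at B3LYP-D3(BJ)/def2-SVP in the gas phase.

Free energy comes after that, with harmonic modes at the start. The calculation arrives at a barrier of 38.4 kcal/mol above the separated molecules, in free energy (harmonic, 1 atm) at ωB97M-V/def2-TZVP//B3LYP-D3(BJ)/def2-SVP in the gas phase. The barrier, counted from the separated molecules, rises by 13.0 kcal/mol when free energy (harmonic, 1 atm) takes the place of electronic energy at B3LYP-D3(BJ)/def2-SVP in the gas phase. The low modes get a treatment of their own in the next figure, which stands at a barrier of 38.3 kcal/mol above the separated molecules, in free energy (low modes after Grimme, 1 atm) at ωB97M-V/def2-TZVP//B3LYP-D3(BJ)/def2-SVP in the gas phase.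

The standard state remains, and it comes with two figures. The harmonic one is a barrier of 36.5 kcal/mol above the separated molecules, in free energy (harmonic, 1 M) at ωB97M-V/def2-TZVP//B3LYP-D3(BJ)/def2-SVP in the gas phase. With the low modes treated, the computed value is a barrier of 36.4 kcal/mol above the separated molecules, in free energy (low modes after Grimme, 1 M) at ωB97M-V/def2-TZVP//B3LYP-D3(BJ)/def2-SVP in the gas phase.

Now keep the geometries and change the level. One set of structures, the saddle point and the minima on both sides as optimised at B3LYP-D3(BJ)/def2-SVP, gives a barrier in electronic energy above the separated molecules in the gas phase of 21.3 kcal/mol at B3LYP-D3(BJ)/def2-SVP, 25.9 kcal/mol at M06-2X/6-311+G(d,p), 22.1 kcal/mol at M06-2X/6-31G(d), 22.9 kcal/mol at ωB97X-D/def2-SVP and 25.4 kcal/mol at ωB97M-V/def2-TZVP. How far does each of the others stand from the level of the geometry? With B3LYP-D3(BJ)/def2-SVP as the reference, M06-2X/6-31G(d)//B3LYP-D3(BJ)/def2-SVP moves the barrier, counted from the separated molecules, by no more than 0.8 kcal/mol, in electronic energy in the gas phase: the two values count as about the same. Next, with B3LYP-D3(BJ)/def2-SVP as the reference, ωB97X-D/def2-SVP//B3LYP-D3(BJ)/def2-SVP gives a barrier, counted from the separated molecules, that is 1.6 kcal/mol higher, in electronic energy in the gas phase. And with B3LYP-D3(BJ)/def2-SVP as the reference, M06-2X/6-311+G(d,p)//B3LYP-D3(BJ)/def2-SVP gives a barrier, counted from the separated molecules, that is 4.6 kcal/mol higher, in electronic energy in the gas phase.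

Where does the step lead? This path has a reaction energy of -11.0 kcal/mol between the minima at the two ends of the path, in electronic energy at B3LYP-D3(BJ)/def2-SVP in the gas phase. The calculation also finds a reaction energy of -11.1 kcal/mol between the minima at the two ends of the path, in electronic energy at ωB97M-V/def2-TZVP//B3LYP-D3(BJ)/def2-SVP in the gas phase.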